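I start with what is drawn. The diene is `CO[C:7]1=[CH:3]C[CH:4]=[CH:2]1`, a five-membered ring with a methoxy group on C7. C7 sits between C3 and C2. The ring methylene links C3 and C4. The partner is `[O:6]=[CH:1]C(F)(F)F`, an aldehyde whose carbon C1 carries a trifluoromethyl group and a double bond to O6.

Now the bonds. C4-C1 forms. C3-O6 forms. C2-C7 rises to a double bond. C4-C2 drops to a single bond, C7-C3 drops to a single bond, and C1-O6 drops to a single bond. At the saddle point the reacting atoms make a ring of six atoms, and the approach is endo. The product is `COC1=C[C@H]2C[C@@H]1O[C@H]2C(F)(F)F`.

What would one expect from the structures alone? The forecaster reasoned that the methoxy group pushes density into the diene and that the trifluoromethyl group lowers the empty orbital of the carbonyl. It reasoned that the ring keeps the diene ready to react, so the climb should be eased. The forecaster thought the strong carbonyl pi bond would still keep the barrier from being very low. For the reaction energy, it reasoned that two pi bonds traded for two sigma bonds should release energy. The forecaster argued that the strong carbonyl pi bond and the bridged frame would trim that release.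

I need a convention before any energy: the level is ωB97M-V/def2-TZVP//B3LYP-D3(BJ)/def2-SVP in the gas phase and the energies are given in electronic energy, unless something else is named; a barrier is counted from the separated molecules. The calculation finds a barrier in electronic energy above the separated molecules at ωB97M-V/def2-TZVP//B3LYP-D3(BJ)/def2-SVP in the gas phase that comes to 12.9 kcal/mol. On the height of the climb, the blind forecast of 18.0 kcal/mol for the barrier in electronic energy above the separated molecules at ωB97M-V/def2-TZVP//B3LYP-D3(BJ)/def2-SVP in the gas phase lies 5.1 kcal/mol over the calculated value. The two sides of the step are joined by a -20.9 kcal/mol reaction energy in electronic energy between the separate, relaxed molecules of the two sides at ωB97M-V/def2-TZVP//B3LYP-D3(BJ)/def2-SVP in the gas phase. The blind forecast of -17.0 kcal/mol for the reaction energy in electronic energy between the separate, relaxed molecules of the two sides at ωB97M-V/def2-TZVP//B3LYP-D3(BJ)/def2-SVP in the gas phase lies 3.9 kcal/mol over the calculated value.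

Now I walk through the kinds of energy for the same saddle point. Zero-point energy comes next: going from electronic energy to electronic energy with zero-point energy at B3LYP-D3(BJ)/def2-SVP in the gas phase raises the barrier, counted from the separated molecules, by 2.1 kcal/mol. The enthalpy of activation is the difference in enthalpy between the transition state and the starting molecules, thermal terms included. Here I get a barrier in enthalpy above the separated molecules at ωB97M-V/def2-TZVP//B3LYP-D3(BJ)/def2-SVP in the gas phase that comes to 14.2 kcal/mol. Then free energy, with a barrier in free energy (harmonic, 1 atm) above the separated molecules at ωB97M-V/def2-TZVP//B3LYP-D3(BJ)/def2-SVP in the gas phase that comes to 28.7 kcal/mol. I treat the low modes after Grimme and reach a barrier in free energy (low modes after Grimme, 1 atm) above the separated molecules at ωB97M-V/def2-TZVP//B3LYP-D3(BJ)/def2-SVP in the gas phase that comes to 29.2 kcal/mol. I change the standard state and keep the harmonic treatment, which leaves a barrier in free energy (harmonic, 1 M) above the separated molecules at ωB97M-V/def2-TZVP//B3LYP-D3(BJ)/def2-SVP in the gas phase that comes to 26.8 kcal/mol.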